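A: Start from the drawing of `C[Si:2](C)(C)[CH2:8][C:1](Oc1ccccc1)=[O:3]`. Si2 carries three methyl groups and the methylene C8. C8 is joined to C1, which bears the carbonyl oxygen O3 and a phenoxy group.
B: And in `C[Si:2](C)(C)[O:3][C:1](Oc1ccccc1)=[CH2:8]` the silyl group sits on O3?
A: Yes. Si2-O3 forms and Si2-C8 breaks. C8-C1 rises to a double bond, and C1-O3 drops to a single bond.
B: What would one say about the height of the climb from the drawings alone?
A: The forecaster pictured silicon taking on an extra neighbour with some ease. It reasoned that a shift across so small a ring should still be costly. The old bond to silicon would have to give way while the new one was still weak, and the carbonyl oxygen was thought to be a mediocre nucleophile. The forecaster expected the phenoxy group to help only at the margin.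
B: And the balance of the two sides?
A: The forecaster reasoned that swapping a silicon-carbon bond for a silicon-oxygen bond should pay. It thought that giving up the carbonyl for a carbon-carbon double bond would cost about as much. It expected the silicon-oxygen bond to tip the balance toward the product.
B: Then fix the convention.
A: Throughout, energies are given in electronic energy at ωB97M-V/def2-TZVP//B3LYP-D3(BJ)/def2-SVP in the gas phase, unless something else is named, and a barrier is counted from the reactant at its lowest located minimum. For the saddle point the calculation finds a 36.8 kcal/mol barrier in electronic energy above the reactant at its lowest located minimum at ωB97M-V/def2-TZVP//B3LYP-D3(BJ)/def2-SVP in the gas phase.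
B: The height, then: the blind forecast of 32.0 kcal/mol for the barrier in electronic energy above the reactant at its lowest located minimum at ωB97M-V/def2-TZVP//B3LYP-D3(BJ)/def2-SVP in the gas phase lies 4.8 kcal/mol under the calculated value.
A: On the two sides, the blind forecast of -5.0 kcal/mol for the reaction energy in electronic energy between the separate, relaxed molecules of the two sides at ωB97M-V/def2-TZVP//B3LYP-D3(BJ)/def2-SVP in the gas phase lies 6.9 kcal/mol under the calculated value.
B: Now go through the kinds of energy.
A: With the vibrations' ground level added comes a 35.7 kcal/mol barrier in electronic energy with zero-point energy above the reactant at its lowest located minimum at ωB97M-V/def2-TZVP//B3LYP-D3(BJ)/def2-SVP in the gas phase. The thermal terms lead to a 35.3 kcal/mol barrier in enthalpy above the reactant at its lowest located minimum at ωB97M-V/def2-TZVP//B3LYP-D3(BJ)/def2-SVP in the gas phase.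
B: And with the entropy term?
A: That is a 36.3 kcal/mol barrier in free energy (harmonic, 1 atm) above the reactant at its lowest located minimum at ωB97M-V/def2-TZVP//B3LYP-D3(BJ)/def2-SVP in the gas phase. With the soft vibrations handled separately one has a 36.1 kcal/mol barrier in free energy (low modes after Grimme, 1 atm) above the reactant at its lowest located minimum at ωB97M-V/def2-TZVP//B3LYP-D3(BJ)/def2-SVP in the gas phase.
B: What about the standard state?
A: For dissolved species a free energy is referred to a fixed molar concentration of each, where a gas is referred to a fixed pressure. The same saddle point then shows a 36.3 kcal/mol barrier in free energy (harmonic, 1 M) above the reactant at its lowest located minimum at ωB97M-V/def2-TZVP//B3LYP-D3(BJ)/def2-SVP in the gas phase.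
B: Keep the geometries and change the level.
A: On the geometries optimised at B3LYP-D3(BJ)/def2-SVP, the saddle point's and those of the minima on both sides, the barrier in electronic energy above the reactant at its lowest located minimum in the gas phase comes to 40.4 kcal/mol at B3LYP-D3(BJ)/def2-SVP, 39.7 kcal/mol at B3LYP/6-31G(d), 38.9 kcal/mol at B3LYP-D3(BJ)/def2-TZVP, 40.4 kcal/mol at ωB97X-D/def2-TZVP and 36.8 kcal/mol at ωB97M-V/def2-TZVP.
B: Against the geometry's own level?
A: Going from B3LYP-D3(BJ)/def2-SVP to B3LYP-D3(BJ)/def2-TZVP//B3LYP-D3(BJ)/def2-SVP, in electronic energy in the gas phase, lowers the barrier, counted from the reactant at its lowest located minimum, by 1.5 kcal/mol.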